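What has to happen in `[CH3:9][OH:3].COC[N:8]=[CH2:1]>>[CH2:9]=[O:3].COC[NH:8][CH3:1]`, and how high is its barrier?

H9-C9 and O3-H3 have to break, while H9-C1 and H3-N8 have to form. As drawn, from left to right, this step is an uncatalysed transfer of two hydrogens from an alcohol to an imine. The alcohol is methanol, `[CH3:9][OH:3]`: C9 carries three hydrogens, H9 among them, and O3 bears H3. The imine is `[CH2:1]=[N:8]COC`: C1 is a methylene end, double-bonded to N8, and N8 also carries a methoxymethyl group. C9-O3 rises to a double bond in formaldehyde, `[CH2:9]=[O:3]`. C1-N8 drops to a single bond in the amine `[CH3:1][NH:8]COC`, where C1 is now a methyl carbon and N8 bears the former H3.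

Both barriers are electronic energies in the gas phase, counted from the separated molecules, on geometries from B3LYP-D3(BJ)/def2-SVP. +0.1 kcal/mol: by so much this step's barrier moves from M06-2X/def2-TZVP, 29.5 kcal/mol, to ωB97M-V/def2-TZVP, 29.6 kcal/mol. The class's own record, 92 steps computed alike: a median move of -0.2 kcal/mol, eight of ten from -0.6 kcal/mol to +0.2 kcal/mol: this step lies inside that span. A small median move, -0.2 kcal/mol: the allowance is what to mind; what carries over to a next step computed alike is the barrier at M06-2X/def2-TZVP plus the class's median, with an allowance of 0.4 kcal/mol, as an estimate of the barrier at ωB97M-V/def2-TZVP: in the class itself that held for eight of ten or more of the steps. If nothing is added, this step's barrier at M06-2X/def2-TZVP is 0.1 kcal/mol off the one at ωB97M-V/def2-TZVP; the class's median added gives a sum of 29.3 kcal/mol, 0.3 kcal/mol away: within the allowance; for this one step adding the median widens the miss. This step belongs to the 92 steps counted.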